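`C=[C:3]([NH2:1])[N:6](O)[C:4](C)=O`

Which bonds change in the ring of four reacting atoms, C3, N1, C4 and N6, at the saddle point of the step `C=[C:3]([NH2:1])[N:6](O)[C:4](C)=O>>C[C:4](=O)[NH2:1].C=[C:3]=[N:6]O`? This step is classed by the bonds that change in it: a carbon-nitrogen bond forms, two carbon-nitrogen bonds break and a carbon-nitrogen single bond becomes a double bond; the other members are steps that start from one molecule, taken from a public data set and computed anew, that share this pattern. For the class it counts which bonds change and which of them share an atom, nothing else in the molecule; no member has more than 10 non-hydrogen atoms. The reactant `C=[C:3]([NH2:1])[N:6](O)[C:4](C)=O` is a single open-chain molecule. C3 carries a methylene end through a double bond, the amino group on N1, and N6. N6 carries a hydroxyl group and C4, and C4 is the carbonyl carbon of an acetyl group, with its oxygen and its methyl group. N1 and C4 share no bond in the reactant, and the chain between them runs through C3 and N6. The C3-N1 bond breaks, the N6-C4 bond breaks, the new C4-N1 bond forms, and N6-C3 rises to a double bond. The step gives two molecules. In the amide `C[C:4]([NH2:1])=O`, C4 now bears the amino group N1 beside its oxygen and methyl group. In `C=[C:3]=[N:6]O`, C3 now bears two double bonds, one to the methylene end and one to N6, which carries the hydroxyl group. Measured from the minimum at the reactant end of the path, the two barriers share one level, B3LYP-D3(BJ)/def2-SVP in the gas phase, which also gave geometries and harmonic frequencies; in this class one molecule passes through the saddle point. Zero-point energy is what a molecule's vibrations keep at absolute zero; a barrier takes in its change from starting point to saddle point. With zero-point energy the barrier of this step reads 60.6 kcal/mol, in electronic energy 62.2 kcal/mol: they differ by the correction, -1.6 kcal/mol. 156 steps counted for the class: a median correction of -2.5 kcal/mol, four in five between -3.6 kcal/mol and -1.6 kcal/mol; this step's correction lies at the upper end of that range. A margin of 1.1 kcal/mol around the electronic barrier less 2.5 kcal/mol took in at least four in five of these steps: keep it for a further step. Here: 62.2 kcal/mol less 2.5 kcal/mol leaves 59.7 kcal/mol, against 60.6 kcal/mol computed: 0.9 kcal/mol apart, inside the margin.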